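Exam question: trace the step `O=[S@@:6]1[CH2:8][CH:5]=[CH:3][C@H:2](Cc2ccccc2)[O:9]1>>O=[S:6]=[O:9].c1ccc(C/[CH:2]=[CH:3]\[CH:5]=[CH2:8])cc1` along its path, from the reactant end to the product end, and give the place of its transition state and the height of its barrier.

Two bonds have to break, C8-S6 and C2-O9, and as drawn no new link between two separate atoms has to be made. Both breaking bonds belong to the six-membered ring of the reactant, which runs S6, C8, C5, C3, C2, O9 and back to S6. C8 is a methylene carbon joined to S6, C2 carries the benzyl group and is joined to O9, and C5 and C3 are the two carbons of the ring's double bond. S6 also carries an oxygen outside the ring, and it leaves with that oxygen and with O9. Within the four-carbon chain that stays behind, C8-C5 rises to a double bond, C3-C2 rises to a double bond and C5-C3 drops to a single bond. O9 stays joined to S6 in the sulfur dioxide, and S6-O9 rises to a double bond. C2 keeps the benzyl group in the diene.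

As drawn, from left to right, this step is a retro-hetero-Diels-Alder loss of sulfur dioxide from a sultine to a diene.

The transition state in the calculation is exo, with the reacting atoms in a ring of six atoms. What stays open is where on the path this transition state stands, how high it lies and how far the breaking bonds have come there.

For all that comes now, energies are given in electronic energy at B3LYP-D3(BJ)/def2-SVP in the gas phase, unless something else is named, and a barrier is counted from the minimum at the reactant end of the path. Likewise, bond orders are Wiberg bond orders in the IAO basis. Along the path the bonds change in one stage.

Where does the transition state lie? The transition state lies at 44% of the stretch of the path in which the bonds change. For C8-S6 and C2-O9, at 44% of the stretch of the path in which the bonds change the electronic energy at B3LYP-D3(BJ)/def2-SVP in the gas phase is 24.9 kcal/mol above the minimum at the reactant end of the path, with C8-S6 at 2.34 Å (bond order 0.39), C2-O9 at 1.99 Å (0.37).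

How high is the climb to it? The calculation gives a barrier in electronic energy above the minimum at the reactant end of the path at B3LYP-D3(BJ)/def2-SVP in the gas phase that comes to 24.9 kcal/mol. Beside it stands a barrier in electronic energy above the minimum at the reactant end of the path at ωB97M-V/def2-TZVP//B3LYP-D3(BJ)/def2-SVP in the gas phase that comes to 31.5 kcal/mol.

How far have the two breaking bonds moved in bond order at that point? The two breaking bonds have made 58% of their change in bond order at the transition state, on average: by that measure (under 40% early, over 60% late) it is central; where it lies on the way, in per cent of the stretch, is another measure.

Then, for the same two bonds C8-S6 and C2-O9, at 76% of the stretch of the path in which the bonds change the electronic energy at B3LYP-D3(BJ)/def2-SVP in the gas phase is 19.1 kcal/mol above the minimum at the reactant end of the path, with C8-S6 at 2.63 Å (bond order 0.16), C2-O9 at 2.40 Å (0.09).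

The point at 76% of that stretch is not the path's end: its energy stands 7.2 kcal/mol above the minimum at the product end of the path. The step carries a reaction energy of 11.9 kcal/mol in electronic energy between the minima at the two ends of the path at B3LYP-D3(BJ)/def2-SVP in the gas phase.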